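Student: How would you size up the step `C/C=[CH:5]\[NH:8][C:6](=O)[OH:3]>>C/C=[CH:5]\[OH:3].O=[C:6]=[NH:8]` from the drawing alone, and how does such an estimate compare with the calculation?

Let me walk you through one attempt made from the structures only. The forecaster thought at once of a four-center rearrangement. To the forecaster the hydroxyl oxygen would have to reach the vinylic carbon while the carbonyl carbon still kept its grip on it. It reasoned that a small ring of reacting atoms should give poor orbital overlap. It also reasoned that the electrons of the breaking carbon-nitrogen bond would have to become a carbon-nitrogen pi bond in the same motion. The forecaster pictured some help from the propenyl group, which was thought to donate toward the vinylic carbon as the nitrogen leaves. The forecaster argued that the growing carbon-nitrogen double bond should ease the loss of the oxygen from the carbonyl carbon. In the forecaster's view these helps would leave the penalty of the small ring in place, so it expected the barrier to carry that penalty. For the geometry, the forecaster expected the old carbon-oxygen bond to be stretched beyond its usual single-bond length and the new carbon-oxygen bond to be partly made. The forecaster assumed that making and breaking would stand about midway, and it guessed a central transition state.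

Before any number, read the drawing yourself. The reactant is `C/C=[CH:5]\[NH:8][C:6](=O)[OH:3]`, and the products are `C/C=[CH:5]\[OH:3]` and `O=[C:6]=[NH:8]`. C5-O3 forms. N8-C5 breaks, and C6-O3 breaks as well. The atoms C5, N8, C6 and O3 close the ring of four atoms at the transition state.

Now the geometry, bond by bond. The oxygen has to arrive at the vinylic carbon, and the optimised saddle point has a C5-O3 distance of 1.67 Å at the transition state, on the way to a C5-O3 distance of 1.35 Å at the product end of the path. On this length, the blind forecast of 1.95 Å for C5-O3 at the transition state was 0.28 Å too long. The same oxygen is leaving the carbonyl carbon. That bond starts from a C6-O3 distance of 1.35 Å at the reactant end of the path and reaches a C6-O3 distance of 1.60 Å at the transition state. The forecast of 1.85 Å for C6-O3 was 0.25 Å too long. The third bond of the ring is the one to nitrogen, for which the calculation finds an N8-C5 distance of 1.41 Å at the reactant end of the path and then an N8-C5 distance of 1.86 Å at the transition state.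

Lengths tell you where the atoms are; bond orders tell you how much bonding has moved. A word on conventions: bond orders are Wiberg bond orders in the IAO basis and charges are IAO charges, at B3LYP-D3(BJ)/def2-SVP. In these terms, C5-O3 has made 54% of its change in bond order at the transition state, and N8-C5 has made 54% of its change in bond order. For the bond from oxygen to the carbonyl carbon, C6-O3 has made 43% of its change in bond order. The bond that stays in isocyanic acid shows a bond order of 1.47 for N8-C6. Over the ring, on average the three forming and breaking bonds stand at 50% of their change in bond order, and the computed structure has a synchronicity of 0.92 at the transition state. As for the course of the path, along the path the bonds change in one stage. Regarding the place of the saddle point, the blind forecast that the transition state would be central holds: the saddle point is central.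

The charges go along with this. The nitrogen carries a charge of -0.33 e on N8 at the reactant end of the path and a charge of -0.47 e on N8 at the transition state. The vinylic carbon goes from a charge of -0.06 e on C5 at the reactant end of the path to a charge of 0.10 e on C5 at the transition state.

That leaves the energies, and here too a convention comes before the values: energies are given in electronic energy at M06-2X/def2-TZVP//B3LYP-D3(BJ)/def2-SVP in the gas phase, unless something else is named, and a barrier is counted from the minimum at the reactant end of the path. The two products lie at a reaction energy in electronic energy between the minima at the two ends of the path at M06-2X/def2-TZVP//B3LYP-D3(BJ)/def2-SVP in the gas phase that comes to 20.1 kcal/mol. The climb to the four-membered saddle point is a barrier in electronic energy above the minimum at the reactant end of the path at M06-2X/def2-TZVP//B3LYP-D3(BJ)/def2-SVP in the gas phase that comes to 87.1 kcal/mol. Here the blind forecast of 55.0 kcal/mol for the barrier in electronic energy above the minimum at the reactant end of the path at M06-2X/def2-TZVP//B3LYP-D3(BJ)/def2-SVP in the gas phase was 32.1 kcal/mol too low.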